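`CC(=O)[C:9](=[CH2:4])[CH2:3][O:5][C:6]#[N:2]`

An acetyl group sits on C9, the middle carbon of the allyl unit C3, C9, C4, and a cyano group sits on O5, the oxygen on C3. The step as drawn is `CC(=O)[C:9](=[CH2:4])[CH2:3][O:5][C:6]#[N:2]>>CC(=O)[C:9]([CH2:4][N:2]=[C:6]=[O:5])=[CH2:3]`. As drawn, from left to right, this step is a [3,3]-sigmatropic rearrangement of an allylic cyanate or thiocyanate to an isocyanate or isothiocyanate.

In the reactant `[CH2:4]=[C:9]([CH2:3][O:5][C:6]#[N:2])C(C)=O`, C9 has three carbon neighbours: the carbonyl carbon of the acetyl group, C4 through a double bond, and C3 through a single bond. C4 is a methylene end with two hydrogens. C3 is a methylene too, and it carries O5 as well. O5 links C3 to C6, and C6 is tied to the terminal nitrogen N2 by a triple bond. N2 carries no other group. Read along the bonds, the reacting atoms make an open chain of six: C4, C9, C3, O5, C6, N2.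

The new bond N2-C4 joins the two ends of that chain, and O5-C3, in its middle, breaks. At the saddle point the reacting atoms form a ring of six atoms. Four further bonds change their order as drawn. C6-O5 rises to a double bond, and N2-C6 drops from a triple to a double bond. C3-C9 rises to a double bond, and C9-C4 drops to a single bond. The acetyl group stands on C9 on both sides of the arrow, and its own bonds stay as drawn.

What is new in the product `[CH2:3]=[C:9]([CH2:4][N:2]=[C:6]=[O:5])C(C)=O` is the isocyanate group on C4, attached through N2, and a methylene end at C3 that is double-bonded to C9.

Electronic energies in the gas phase, barriers from the reactant at its lowest located minimum; both levels on geometries from B3LYP-D3(BJ)/def2-SVP. -2.2 kcal/mol: by so much this step's barrier moves from B3LYP/def2-SVP, 17.6 kcal/mol, to B3LYP-D3(BJ)/def2-SVP, 15.4 kcal/mol. Eight of ten of the 165 steps of its class computed alike show a move between -2.7 kcal/mol and -0.8 kcal/mol, with a median of -1.8 kcal/mol: this step lies inside that span. In eight of ten or more of these steps the class's median, added to the barrier at B3LYP/def2-SVP, gave the barrier at B3LYP-D3(BJ)/def2-SVP to within 1.0 kcal/mol: on a next step of the class computed alike allow for that much. For this step too the sum came within the allowance: 15.8 kcal/mol, 0.4 kcal/mol from its barrier at B3LYP-D3(BJ)/def2-SVP.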